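Look at the reaction as drawn, and at the groups around its reacting atoms: `COCC(C)(C)[CH:8]=[O+:3][BH-:5](C)C>>COCC(C)(C)[CH2:8][O:3][B:5](C)C`. As drawn, from left to right, this step is a hydride shift from boron to carbon in the Lewis adduct of a borane and a carbonyl compound. What do you find on those atoms in the reactant? C8 carries one hydrogen and a carbon that bears two methyl groups and a methoxymethyl group. C8 is double-bonded to O3, and O3 carries the formal positive charge. O3 is also bonded to B5, which carries the formal negative charge, two methyl groups and H5. Which bonds change? H5 passes from B5 to C8: the B5-H5 bond breaks and the H5-C8 bond forms. The C8-O3 bond drops to a single bond. And what molecule do you have on the product side? It is a neutral one, with formal charges on neither O3 nor B5. C8 is now a methylene carbon, bearing the former H5 and its other hydrogen, and it is bonded to O3. B5 has three neighbours: O3 and two methyl groups. Barriers are heights above the reactant at its lowest located minimum; one level serves throughout, B3LYP-D3(BJ)/def2-SVP, and the energies are electronic; nothing was optimised in a solvent model: the gas-phase geometries are kept, and the energy in such a model is computed on them as they are. This step's barrier stands at 14.1 kcal/mol in the gas phase and at 15.4 kcal/mol in a conductor-like polarizable continuum model of toluene, a shift of +1.3 kcal/mol with the change of medium. Looking at all 257 counted steps of this class, eight of ten shifts lie from +1.1 kcal/mol to +1.9 kcal/mol, around a median of +1.5 kcal/mol; this step belongs to those counted and lies within that span. Turning to a further step of this class, the estimate of the barrier in the conductor-like model of toluene is the value in the gas phase plus 1.5 kcal/mol, plus or minus 0.4 kcal/mol, the span's greatest distance from the median; the margin tells how well the one medium's barrier can stand in for the other's, nothing on the continuum model's accuracy. This step's barrier by the rule is 14.1 kcal/mol plus 1.5 kcal/mol, which is 15.6 kcal/mol, beside 15.4 kcal/mol computed in the conductor-like model of toluene, so that 0.2 kcal/mol lies between the two, inside the margin; the barrier in the gas phase, left as it is, lies 1.3 kcal/mol from the value computed in the conductor-like model of toluene.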